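Start with the groups around the reacting atoms in `O=[C:9]=[C:1](F)F.CC(C)([Si](C)(C)C)[C:5]#[CH:8]>>CC(C)([Si](C)(C)C)[C:5]1=[CH:8][C:1](F)(F)[C:9]1=O`. On the left you have C1, which carries two fluorine atoms, and beside it C9, which carries the oxygen. In the other molecule, C8 is the end of the triple bond and bears a hydrogen. C5 bears a carbon that holds two methyl groups and a trimethylsilyl group. What has to change? C1-C8 and C9-C5 are the two new bonds. C1-C9 drops to a single bond, and C5-C8, triple as drawn, is double in the product. The product as drawn holds a four-membered ring.

The step drawn here, read from left to right, is a [2+2] cycloaddition of a ketene with an alkyne to a cyclobutenone.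

Now the question for today: how high is the barrier of this step? And what do you have to specify before that question has an answer? Which kind of energy, and counted from where?

For everything that comes now, unless the sentence names something else, read every energy as electronic energy at ωB97M-V/def2-TZVP on geometries from B3LYP-D3(BJ)/def2-SVP in the gas phase and every barrier as measured from the separated molecules. Begin with the bare electronic energy. The calculation finds a barrier of 5.2 kcal/mol at ωB97M-V/def2-TZVP//B3LYP-D3(BJ)/def2-SVP in the gas phase, in electronic energy, above the separated molecules. What comes next along the ladder of energies? The vibrations enter, and you reach a barrier of 5.8 kcal/mol at ωB97M-V/def2-TZVP//B3LYP-D3(BJ)/def2-SVP in the gas phase, in electronic energy with zero-point energy, above the separated molecules. The next rung is a barrier of 5.4 kcal/mol at ωB97M-V/def2-TZVP//B3LYP-D3(BJ)/def2-SVP in the gas phase, in enthalpy, above the separated molecules. Then comes a barrier of 18.0 kcal/mol at ωB97M-V/def2-TZVP//B3LYP-D3(BJ)/def2-SVP in the gas phase, in free energy (harmonic, 1 atm), above the separated molecules. And the low modes? Their treatment brings you to a barrier of 19.1 kcal/mol at ωB97M-V/def2-TZVP//B3LYP-D3(BJ)/def2-SVP in the gas phase, in free energy (low modes after Grimme, 1 atm), above the separated molecules.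

One choice remains, the standard state. A standard state is the reference to which a free energy refers, and for a dissolved molecule that reference is a fixed concentration in place of a fixed gas pressure. The harmonic treatment on that footing comes to a barrier of 16.1 kcal/mol at ωB97M-V/def2-TZVP//B3LYP-D3(BJ)/def2-SVP in the gas phase, in free energy (harmonic, 1 M), above the separated molecules. The low modes after Grimme on the same footing come to a barrier of 17.2 kcal/mol at ωB97M-V/def2-TZVP//B3LYP-D3(BJ)/def2-SVP in the gas phase, in free energy (low modes after Grimme, 1 M), above the separated molecules.

From where do you count? Everything so far started at the separated molecules. The two partners also form a complex at the reactant end of the path, and you can start there instead. From that complex you read a barrier of 8.6 kcal/mol at ωB97M-V/def2-TZVP//B3LYP-D3(BJ)/def2-SVP in the gas phase, in electronic energy, above the complex of the two partners. The free-energy counterpart on the same footing is a barrier of 11.8 kcal/mol at ωB97M-V/def2-TZVP//B3LYP-D3(BJ)/def2-SVP in the gas phase, in free energy (harmonic, 1 M), above the complex of the two partners.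

How far apart do the two zeros lie?

Counted from the complex of the two partners the barrier in electronic energy at B3LYP-D3(BJ)/def2-SVP in the gas phase is 5.8 kcal/mol higher than counted from the separated molecules. The depth of the complex is no sharp number here: in a double-zeta basis close partners borrow each other's basis functions, and that lowers both the complex and the transition state by a few kcal/mol against the separated molecules.

Where does the step lead?

The path shows a reaction energy of -65.8 kcal/mol at B3LYP-D3(BJ)/def2-SVP in the gas phase, in electronic energy, between the minima at the two ends of the path. It also shows a reaction energy of -68.0 kcal/mol at ωB97M-V/def2-TZVP//B3LYP-D3(BJ)/def2-SVP in the gas phase, in electronic energy, between the minima at the two ends of the path.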